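Oxazol-2-yl member: `CO[B:6](OC)[CH2:4][C:3]#[C:2]c1ncco1.C[CH:9]=[O:7]>>CO[B:6](OC)[O:7][C@H:9](C)[C:2](c1ncco1)=[C:3]=[CH2:4]`

Cyano member: `CO[B:6](OC)[CH2:4][C:3]#[C:2]C#N.C[CH:9]=[O:7]>>CO[B:6](OC)[O:7][C@@H:9](C)[C:2](C#N)=[C:3]=[CH2:4]`

One class holds both reactions shown: taken from left to right as drawn, either one is a propargylboration of an aldehyde, in which the far end of the triple bond takes the carbonyl carbon over a ring of six.

The single change between the two: the group on C2. It is an oxazol-2-yl ring in the oxazol-2-yl member, bonded through the ring carbon between nitrogen and oxygen, and a cyano group in the cyano member, bonded through the nitrile carbon.

Left-hand side, both members: two molecules. One is a boron compound: B6 carries two methoxy groups and the methylene carbon C4, C4 is bonded to C3, and C3 and C2 share a triple bond. The other is an aldehyde, with C9 double-bonded to O7 and carrying a methyl group and a hydrogen.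

Right-hand side, both members: one molecule, with the two partners joined. Two bonds form, C2-C9 and B6-O7, so a chain runs from C2 through C9 and O7 to boron. C4-B6 breaks. O7-C9 drops to a single bond. C2-C3 is a double bond on this side, and C3-C4 rises to a double bond, which makes C2, C3 and C4 an allene with C4 as its methylene end.

Now where the changed group sits. On the left-hand side it is directly on C2, an atom of the triple bond and one end of the new C2-C9 bond. On the right-hand side it is on C2 again, an atom of the allene, with C9 as its neighbour there.

The four numbers rest on the structures optimised at B3LYP-D3(BJ)/def2-SVP, on which the harmonic frequencies are computed at the same level; either member's reaction energy is a difference between the separate, relaxed molecules of the two sides: right-hand side less left-hand side; the four reaction energies are computed at B3LYP-D3(BJ)/def2-SVP for the gas phase; reaction energies are ranked with their signs, the more negative being the lower, and not ranked at 1.0 kcal/mol or less apart; each free energy is that of ideal gases at 1 atm and 298.15 K; two molecules end as one in both reactions: translation and rotation are given up for vibration, a loss of entropy that the free energy counts and the electronic energy does not.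

In electronic energy the oxazol-2-yl member shows a reaction energy of -47.8 kcal/mol, the cyano member one of -42.5 kcal/mol: a difference of 5.3 kcal/mol, and the oxazol-2-yl member lies lower.

The oxazol-2-yl member has a reaction energy of -31.4 kcal/mol in free energy, the cyano member one of -27.2 kcal/mol: a difference of 4.2 kcal/mol, and the oxazol-2-yl member lies lower.

The cyano member's reaction energy less the oxazol-2-yl member's equals the energy of an exchange on paper, in which the cyano member's reaction runs forwards and the oxazol-2-yl member's backwards.

The shifts from electronic energy to free energy are +16.4 kcal/mol (the oxazol-2-yl member) and +15.3 kcal/mol (the cyano member); that takes the difference from +5.3 kcal/mol to +4.2 kcal/mol: a change of 1.1 kcal/mol.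

Within the class (37 counted pairs from 41 reactions), one reaction energy shifts by 16.4 kcal/mol and a pair's difference by 1.0 kcal/mol (median sizes); in eight pairs out of ten the difference changes by 1.3 kcal/mol at most; a lower member can be named in electronic energy in 26 pairs: in free energy the same member is lower in 23, the other in none, and the call is too close in 3; this pair was itself counted for the class.

For one more pair from the class, carry the difference in electronic energy over unchanged; eight times out of ten the difference in free energy lies within 1.3 kcal/mol of that; the ranking is kept in 23 of 26 ranked pairs; single reaction energies are shifted at least twice as much, 16.4 kcal/mol against 1.0 kcal/mol in the median; the 1.3 kcal/mol reflects how the differences scatter, not how accurate the harmonic treatment is.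

In this pair the difference changes by 1.1 kcal/mol, within the rule's 1.3 kcal/mol; the oxazol-2-yl member stays the lower member, in electronic energy and in free energy.

How often such an estimate holds was counted on some computed cases of the class; for further cases it may hold less often.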